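What barrier and what transition state does the step `COC(=O)[CH:9]=[N+:8]=[N-:6].CS[C:5]#[C:2]C>>COC(=O)[C@@H:9]1[N:8]=[N:6][C:5](SC)=[C:2]1C` have?

The forecaster could see the structures and the bonds that change, and it could see no number of the calculation. The step drawn here, read from left to right, is a 1,3-dipolar cycloaddition of a diazo compound to an alkyne. Partner A is `COC(=O)[CH:9]=[N+:8]=[N-:6]`, which bears N6, N8 and C9, and partner B is `C[C:2]#[C:5]SC`, which bears C2 and C5. In partner A the ester group stands on C9, the carbon that carries the two nitrogens N8 and N6 in a row. In partner B the sulfur group stands on C5 and the methyl group on C2, with a triple bond between these two carbons. The drawing asks for two new bonds, C9-C2 and N6-C5, and a ring of five atoms closes, with C9, N8, N6, C5 and C2 as its members. C9-N8 drops to a single bond. The triple bond between C2 and C5 becomes a double bond in the ring.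

From these structures the forecaster reasoned that the alkyne carbons should have to distort as the ring closes. It reasoned that two molecules joining into one should also pay an entropy penalty in free energy. Both costs were expected to enter its estimate of the barrier. The forecaster reasoned that C9-C2 should be the more advanced of the two new bonds, and that N6-C5 should remain long. The transition state was expected to stand roughly midway along the path.

Now the calculation, starting with the geometry of the saddle point. The optimised structure has C9-C2 at 2.22 Å at the transition state. The forecast of 2.22 Å for C9-C2 was exactly right, which counts as a hit. The other new contact in the ring sits at N6-C5 at 2.28 Å. The forecast of 2.60 Å for N6-C5 was 0.32 Å too long. For scale, the finished ring has C9-C2 at 1.51 Å at the product end of the path and N6-C5 at 1.44 Å.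

Along the path the bonds change in one stage. How far have the bonds come at the saddle point? Bond orders are Wiberg bond orders in the IAO basis and charges are IAO charges, at B3LYP-D3(BJ)/def2-SVP. The two new bonds carry a C9-C2 bond order of 0.31 at the transition state and an N6-C5 bond order of 0.27. Within the partners the saddle point has a C9-N8 bond order of 1.24, a C2-C5 bond order of 2.37 and an N8-N6 bond order of 2.32. On the scale of the whole path, C9-C2 stands at 32% of its change in bond order, and N6-C5 stands at 25% of its change in bond order. On average the two forming bonds stand at 28% of their change in bond order. The blind forecast that the transition state would be central does not hold: the transition state is early.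

The remaining question is the energy. What follows is free energy (low modes after Grimme, 1 atm) at ωB97M-V/def2-TZVP on geometries from B3LYP-D3(BJ)/def2-SVP in the gas phase, with each barrier counted from the separated molecules, wherever nothing else is named. The first thing to settle is what the two partners pay to take on their shapes at the saddle point. The 20.1 kcal/mol of electronic energy to distort partner A, the 12.5 kcal/mol of electronic energy to distort partner B and the electronic interaction energy of -17.6 kcal/mol between them add up to the barrier of 15.0 kcal/mol in electronic energy above the separated molecules at B3LYP-D3(BJ)/def2-SVP in the gas phase. Of the two costs, the electronic distortion energy of partner B at B3LYP-D3(BJ)/def2-SVP in the gas phase, 12.5 kcal/mol, is smaller than that of partner A, 20.1 kcal/mol. Across the partners, the gap from the HOMO of partner B to the LUMO of partner A at B3LYP-D3(BJ)/def2-SVP, 3.8 eV, is smaller than the gap from the HOMO of partner A to the LUMO of partner B at B3LYP-D3(BJ)/def2-SVP, 7.0 eV. Over the whole step the calculation arrives at a reaction energy of -29.8 kcal/mol at ωB97M-V/def2-TZVP//B3LYP-D3(BJ)/def2-SVP in the gas phase, in free energy (low modes after Grimme, 1 atm), between the separate, relaxed molecules of the two sides. The climb to the saddle point comes out as a 33.7 kcal/mol barrier at ωB97M-V/def2-TZVP//B3LYP-D3(BJ)/def2-SVP in the gas phase, in free energy (low modes after Grimme, 1 atm), above the separated molecules. The blind forecast of 26.5 kcal/mol for the barrier in free energy (low modes after Grimme, 1 atm) above the separated molecules at ωB97M-V/def2-TZVP//B3LYP-D3(BJ)/def2-SVP in the gas phase was 7.2 kcal/mol too low.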